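Take this reaction as drawn: `[CH2:2]=[N+:7]=[N-:5].C[C:1](C1CC1)=[CH2:4]>>C[C@:1]1(C2CC2)[N:5]=[N:7][CH2:2][CH2:4]1`. Which bonds have to be made, and which have to give something up? Two bonds form, C2-C4 and N5-C1. Nothing breaks outright. C2-N7 drops to a single bond, and C4-C1 drops to a single bond. N7-N5 is drawn as a double bond on both sides of the arrow.

Now look at what each partner brings. On the left you have diazomethane, `[CH2:2]=[N+:7]=[N-:5]`, a chain of three heavy atoms. C2 carries two hydrogens, N7 in the middle bears the formal plus charge, and N5 at the end bears the formal minus charge. Beside it stands the alkene `[CH2:4]=[C:1](C)C1CC1`. C1 is the substituted end of its double bond and carries a methyl group and a cyclopropyl group, while C4 is the methylene end.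

What do you find on the right? In `C[C@@:1]1(C2CC2)[CH2:4][CH2:2][N:7]=[N:5]1` the formal charges are gone. Walk round the ring with me: C1, N5, N7, C2, C4, and back to C1. That makes a ring of five atoms, and its one double bond joins the two nitrogens.

Which end of the alkene meets which end of the diazomethane? Read it off the labels. The carbon C2 is bonded to the methylene end C4, and the terminal nitrogen N5 is bonded to C1. N7 gains no new partner: it stays between N5 and C2. C1 now has four different neighbours, namely the methyl group, the cyclopropyl group, N5 and C4, and the product is drawn with one definite configuration at that centre. The three-membered ring of the cyclopropyl group comes through intact, and so does the methyl group.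

And the saddle point between the two sides? There the reacting atoms form a ring of five atoms, two carbons from the alkene and three atoms from the diazomethane.

Energies are electronic, at B3LYP-D3(BJ)/def2-SVP; the barrier is counted from the complex of the two partners; each number in a solvent rests on single points at the gas-phase geometries and is set against the gas phase; 0.5 kcal/mol or less counts as about the same.

For this step the calculation finds a barrier of 18.3 kcal/mol in the gas phase.

The conductor-like model leaves the barrier unchanged to the tenth of a kcal/mol in acetonitrile and leaves it unchanged to the tenth of a kcal/mol in toluene: both count as about the same as in the gas phase.

SMD lowers the barrier by 0.9 kcal/mol in acetonitrile and lowers it by 0.7 kcal/mol in toluene.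

The two continuum models part most for acetonitrile: SMD gives a barrier 0.9 kcal/mol lower than the conductor-like model.

By charge is meant the IAO charge.

The labelled atoms are C1 and C4 of the alkene and C2, N7 and N5 of the diazomethane; at them C2-C4 forms, N5-C1 forms, C2-N7 drops to a single bond and C4-C1 drops to a single bond.

Signs aside, the labelled atoms bear 0.33 e less charge at the transition state than at the reactant end of the path.

Take the 7,221 steps computed alike whose labelled atoms bear over 0.10 e less charge, signs aside, at the transition state: in every 100 of them acetonitrile in the conductor-like model lowers the barrier in 31, leaves it about the same in 37 and raises it in 32; this step is among the 37 with about the same barrier; in SMD acetonitrile lowers this step's barrier.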